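`COC(=O)[N:1]=[N+:3]=[N-:6].CC(C)N1C(=O)[CH:4]=[CH:2]C1=O`

I start with the ring of five atoms in which the bonds change: N1, N3 and N6 of the azide, then C2 and C4 of the alkene. I want each label pinned down before I touch any energy. Here is the step as drawn: `COC(=O)[N:1]=[N+:3]=[N-:6].CC(C)N1C(=O)[CH:4]=[CH:2]C1=O>>COC(=O)[N:1]1[N:3]=[N:6][C@@H:2]2C(=O)N(C(C)C)C(=O)[C@H:4]12`. The step drawn here, read from left to right, is a 1,3-dipolar cycloaddition of an azide to an alkene.

I read the left side. The azide is a chain of three nitrogens. N1 carries the ester group. N3 stands in the middle and bears the formal plus charge. N6 stands at the tip and bears the formal minus charge. The alkene belongs to an imide. C4 and C2 each hold one hydrogen and one carbonyl carbon. The imide nitrogen carries an isopropyl group. That imide ring has five atoms as drawn.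

Now the right side. Two partners go in, one molecule comes out. N1 is bonded to C4, and N6 is bonded to C2. So two bonds form: N1-C4 and N6-C2. C4-C2 drops to a single bond. N1-N3 drops to a single bond. The ester group stays on N1, and the isopropyl group stays on its nitrogen. The product holds a new ring of five atoms, fused to the imide ring at C4-C2. The formal charges of the azide are gone in the product. That is the drawing, and I commit to it.

Now I fix the bookkeeping. Energies are given in electronic energy at B3LYP-D3(BJ)/def2-SVP in the gas phase and a barrier is counted from the complex of the two partners, unless something else is named. Bond orders are Wiberg bond orders in the IAO basis.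

I put my eye on the two gaps, N1-C4 and N6-C2. 24% into the stretch of the path in which the bonds change, the electronic energy at B3LYP-D3(BJ)/def2-SVP in the gas phase stands at 16.2 kcal/mol above the complex of the two partners; N1-C4 is 2.29 Å long (bond order 0.15), N6-C2 is 2.39 Å long (0.14).

Where does the transition state lie? The transition state comes at 47% of the stretch of the path in which the bonds change.

How high does it stand? In the calculation, the climb comes out as a 20.8 kcal/mol barrier above the complex of the two partners, in electronic energy at B3LYP-D3(BJ)/def2-SVP in the gas phase. Beside it I set a 25.1 kcal/mol barrier above the complex of the two partners, in electronic energy at ωB97M-V/def2-TZVP//B3LYP-D3(BJ)/def2-SVP in the gas phase.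

How far have the two forming bonds come at that saddle point? At the transition state the two forming bonds stand, on average, at 39% of their change in bond order; under 40% counts as early and over 60% as late, so it is early; the per cent of the stretch measures something else, the place on the way.

Do N1-C4 and N6-C2 change together or one after the other? Along the path N1-C4 and N6-C2 change together. N1-C4 reaches half of its change at 55% of the stretch of the path in which the bonds change, and N6-C2 reaches half of its change at 56% of that stretch. The path has a single stage.

Now N1-C4 and N6-C2 once more. 98% into the stretch of the path in which the bonds change, the electronic energy at B3LYP-D3(BJ)/def2-SVP in the gas phase stands at 7.3 kcal/mol below the complex of the two partners; N1-C4 is 1.54 Å long (bond order 0.90), N6-C2 is 1.58 Å long (0.91). At 98% of that stretch the path is not yet at its end: the energy there lies 8.7 kcal/mol above the minimum at the product end of the path. The calculation finds a reaction energy that comes to -16.0 kcal/mol between the minima at the two ends of the path, in electronic energy at B3LYP-D3(BJ)/def2-SVP in the gas phase.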